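Before any energy is quoted, what has to happen to the atoms? In `C[Si](C)(C)[C@H:7]([CH:4]=[CH2:2])[O:3][C:6]#[N:5]` the oxygen O3 of the cyanate group is bonded to C7, the carbon that also carries the trimethylsilyl group and the vinyl group made of C4 and C2. In the product `C[Si](C)(C)/[CH:7]=[CH:4]/[CH2:2][N:5]=[C:6]=[O:3]` the nitrogen is attached to the other end of that three-carbon chain. One bond forms, N5-C2. One bond breaks, O3-C7. The drawn structures show the remaining changes as well: C7-C4 rises to a double bond, C4-C2 drops to a single bond, C6-O3 rises to a double bond, and the triple bond N5-C6 becomes a double bond. At the saddle point the reacting atoms form a ring of six atoms.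

A sceptic then asks what a barrier for this step refers to. A convention is needed here: what follows is electronic energy at B3LYP-D3(BJ)/def2-SVP in the gas phase wherever nothing else is named, with each barrier counted from the reactant at its lowest located minimum. The saddle point and the minima on both sides were optimised at that level, and every other level named below is a single point on those geometries.

How high is the climb at the geometry's own level, and what do the other three levels give for it? To take them in turn, on the geometries optimised at B3LYP-D3(BJ)/def2-SVP, the saddle point's and those of the minima on both sides, the barrier in electronic energy above the reactant at its lowest located minimum in the gas phase comes to 11.5 kcal/mol at B3LYP-D3(BJ)/def2-SVP, 10.4 kcal/mol at B3LYP-D3(BJ)/6-31G(d), 16.2 kcal/mol at ωB97M-V/def2-TZVP and 15.8 kcal/mol at ωB97X-D/6-311+G(d,p).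

What does each level give for the energy of reaction? To begin, the rearrangement has a reaction energy in electronic energy between the separate, relaxed molecules of the two sides at B3LYP-D3(BJ)/def2-SVP in the gas phase that comes to -32.0 kcal/mol. Next, the step has a reaction energy in electronic energy between the separate, relaxed molecules of the two sides at B3LYP-D3(BJ)/6-31G(d)//B3LYP-D3(BJ)/def2-SVP in the gas phase that comes to -29.8 kcal/mol. Then the calculation assigns the step a reaction energy in electronic energy between the separate, relaxed molecules of the two sides at ωB97M-V/def2-TZVP//B3LYP-D3(BJ)/def2-SVP in the gas phase that comes to -28.3 kcal/mol. The series closes with a reaction energy in electronic energy between the separate, relaxed molecules of the two sides at ωB97X-D/6-311+G(d,p)//B3LYP-D3(BJ)/def2-SVP in the gas phase that comes to -31.2 kcal/mol.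

By how much does each barrier differ from that of the geometry's own level? In the same order of levels, going from B3LYP-D3(BJ)/def2-SVP to B3LYP-D3(BJ)/6-31G(d)//B3LYP-D3(BJ)/def2-SVP, in electronic energy in the gas phase, lowers the barrier, counted from the reactant at its lowest located minimum, by 1.2 kcal/mol. Next, going from B3LYP-D3(BJ)/def2-SVP to ωB97M-V/def2-TZVP//B3LYP-D3(BJ)/def2-SVP, in electronic energy in the gas phase, raises the barrier, counted from the reactant at its lowest located minimum, by 4.7 kcal/mol. Finally, going from B3LYP-D3(BJ)/def2-SVP to ωB97X-D/6-311+G(d,p)//B3LYP-D3(BJ)/def2-SVP, in electronic energy in the gas phase, raises the barrier, counted from the reactant at its lowest located minimum, by 4.3 kcal/mol.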